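Put yourself where the forecaster stood. It could see the structures, the bonds that change, the level, the medium and what was asked, and it could see no number from the calculation. You have the same drawing in front of you now: `COC(=O)[CH:3]=[N+:5]=[N-:4].C[C:7]#[C:6]C=O>>COC(=O)[C@@H:3]1[N:5]=[N:4][C:6](C=O)=[C:7]1C`.

The step drawn here, read from left to right, is a 1,3-dipolar cycloaddition of a diazo compound to an alkyne.

Partner A is `COC(=O)[CH:3]=[N+:5]=[N-:4]`, which bears C3, N4 and N5, and partner B is `C[C:7]#[C:6]C=O`, which bears C6 and C7.

Read the drawing with me. C3 carries the ester group and one hydrogen, C6 carries the aldehyde group, and C7 carries a methyl group. Two bonds form, C3-C7 and N4-C6, and they close a ring of five atoms. In the drawn product that ring runs C3, N5, N4, C6, C7.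

What would you make of this with nothing else to go on? The forecaster reasoned that C3 would be the nucleophilic end of the dipole. It thought that C7 would be the electrophilic end of the alkyne because of its position beta to the aldehyde. The forecaster expected C3-C7 to lead and N4-C6 to lag, with two clearly unequal bonds at the transition state. And where on the path would that transition state lie? The forecaster reasoned that so strongly exothermic an addition would reach it while the new bonds were still long, and it concluded that the transition state would be early. It guessed a distance for each new bond on that footing, with N4-C6 the longer of the two. How high should the barrier be? The forecaster argued that the electron-withdrawing ester and aldehyde would raise it, but was mistaken about the aldehyde, since an acceptor on the alkyne normally lowers the barrier to such an addition. It reasoned that the conjugated carbonyl on the alkyne and the small dipole would keep it in check, and it guessed a single figure from that balance.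

Now the calculation, one item at a time. Take C3-C7: the optimised structure shows a C3-C7 distance of 2.11 Å at the transition state. The forecast of 2.25 Å for C3-C7 turned out 0.14 Å too long, which counts as a hit. What about N4-C6? Here the saddle point shows an N4-C6 distance of 2.37 Å. The forecast of 2.60 Å for N4-C6 turned out 0.23 Å too long. For scale, the closed ring has a C3-C7 distance of 1.51 Å at the product end of the path and an N4-C6 distance of 1.43 Å.

Lengths give one view of the saddle point. By bond order is meant the Wiberg bond order in the IAO basis, by charge the IAO charge, at B3LYP-D3(BJ)/def2-SVP. How far have the two new bonds come, then? The saddle point carries C3-C7 with a bond order of 0.38 at the transition state, next to N4-C6 with a bond order of 0.23. Within the partners you find C3-N5 with a bond order of 1.21, C7-C6 with a bond order of 2.37 and N5-N4 with a bond order of 2.35. C3-C7 has covered 38% of the way to its product bond order, and N4-C6 has covered 22% of the way to its product bond order. On average the two forming bonds stand at 30% of their change in bond order. The blind forecast that the transition state would be early holds: the transition state is early.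

And the charge between the partners? Partner A has given up 0.14 e of charge at the transition state, and partner B has taken up 0.14 e of charge at the transition state.

Now the energies. The level is PBE0-D3(BJ)/def2-TZVP//B3LYP-D3(BJ)/def2-SVP in the gas phase, the energies are given in electronic energy with zero-point energy and a barrier is counted from the separated molecules, unless something else is named. What does it cost to bring the partners into shape? The calculation asks 20.1 kcal/mol of electronic energy to distort partner A into its transition-state shape at B3LYP-D3(BJ)/def2-SVP in the gas phase. It then asks 12.1 kcal/mol of electronic energy to distort partner B into its transition-state shape at B3LYP-D3(BJ)/def2-SVP in the gas phase. Against these stands an electronic interaction energy of -19.1 kcal/mol between the two distorted partners at the transition state at B3LYP-D3(BJ)/def2-SVP in the gas phase. The step as drawn comes with a -47.4 kcal/mol reaction energy in electronic energy with zero-point energy between the separate, relaxed molecules of the two sides at PBE0-D3(BJ)/def2-TZVP//B3LYP-D3(BJ)/def2-SVP in the gas phase.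

How high is the climb? One set of structures, the saddle point and the minima on both sides as optimised at B3LYP-D3(BJ)/def2-SVP, gives a barrier in electronic energy with zero-point energy above the separated molecules in the gas phase of 14.4 kcal/mol at B3LYP-D3(BJ)/def2-SVP, 20.1 kcal/mol at B3LYP/6-31G(d), 17.6 kcal/mol at ωB97X-D/def2-SVP, 20.6 kcal/mol at ωB97X-D/def2-TZVP and 15.5 kcal/mol at PBE0-D3(BJ)/def2-TZVP. The blind forecast of 16.0 kcal/mol for the barrier in electronic energy with zero-point energy above the separated molecules at PBE0-D3(BJ)/def2-TZVP//B3LYP-D3(BJ)/def2-SVP in the gas phase turned out 0.5 kcal/mol too high, which counts as a hit.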